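`C/[N:9]=[N+:7](\C)[N-:3]c1ccccc1.FC(F)(F)[C:4]#[CH:1]>>C[N:9]1[N:7](C)[N:3](c2ccccc2)[C:4](C(F)(F)F)=[CH:1]1`

`C/[N:9]=[N+:7](\C)[N-:3]c1ccccc1.CS[C:4]#[CH:1]>>CS[C:4]1=[CH:1][N:9](C)[N:7](C)[N:3]1c1ccccc1`

The two reactions shown share their class: either one, taken from left to right as drawn, is a 1,3-dipolar cycloaddition of an azimine to an alkyne.

Same in both reactions: the azimine on the left-hand side, an open chain of three nitrogens, N9, N7 and N3. N9 carries a methyl group, N7 carries a methyl group and the positive formal charge, and N3 carries a phenyl group and the negative formal charge. Its partner on the left-hand side is a terminal alkyne, with hydrogen on C1 and the varied group on C4. The right-hand side of each reaction is one neutral molecule with a ring of five atoms, running N9, N7, N3, C4, C1 and back to N9. Two bonds form: N9-C1 and N3-C4. N9-N7 drops to a single bond. C1-C4 is triple on the left-hand side and double on the right-hand side. No pair of bonded atoms comes apart.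

The one thing changed is the group on C4. The trifluoromethyl member has a trifluoromethyl group there, bonded through its carbon; the methylthio member has a methylthio group, bonded through its sulfur. On the left-hand side, the group sits directly on an alkyne carbon whose bonds change. On the right-hand side, it sits on the same atom, now a ring carbon bonded to N3 and C1, so it stands directly on one end of the new N3-C4 bond.

The four numbers rest on the structures optimised at B3LYP-D3(BJ)/def2-SVP, on which the harmonic frequencies are computed at the same level; reaction energies are ranked with their signs, the more negative being the lower, and not ranked at 1.0 kcal/mol or less apart; only the kind of energy changes; level and medium stay B3LYP-D3(BJ)/def2-SVP and the gas phase; a reaction energy is, for both members, the difference between the separate, relaxed molecules of the two sides, left-hand side subtracted from right-hand side; each free energy is that of ideal gases at 1 atm and 298.15 K; both reactions join two molecules into one; the entropy lost with the free motion of two molecules enters only the free energy, with a plus sign. In electronic energy the trifluoromethyl member shows a reaction energy of -70.8 kcal/mol, the methylthio member one of -67.3 kcal/mol: a difference of 3.5 kcal/mol, and the trifluoromethyl member lies lower. In free energy the reaction energy of the trifluoromethyl member is -53.7 kcal/mol and that of the methylthio member -49.8 kcal/mol: a difference of 3.9 kcal/mol, and the trifluoromethyl member lies lower. Run the methylthio member's reaction forwards and the trifluoromethyl member's backwards, on paper: the energy of that exchange is the methylthio member's reaction energy less the trifluoromethyl member's. On going from electronic energy to free energy the reaction energy of the trifluoromethyl member shifts by +17.1 kcal/mol, the one of the methylthio member by +17.5 kcal/mol; with its sign, the difference is +3.5 kcal/mol before and +3.9 kcal/mol after the change, 0.4 kcal/mol apart. For 570 pairs from 377 reactions of the class, a pair's difference changes by a median of 0.7 kcal/mol, against 17.1 kcal/mol for a reaction energy alone, both as sizes; in eight pairs out of ten the change is 1.3 kcal/mol or less; 447 pairs can be ranked in electronic energy, and in free energy the ranking is unchanged in 418, reversed in 1 and lost, as too close, in 28; this pair was itself counted. Given a further pair from this class, no correction is applied: the difference in electronic energy is taken over in free energy, and eight times out of ten that misses by 1.3 kcal/mol or less; the lower member stays the lower in 418 of 447 pairs that can be ranked; single reaction energies are shifted at least twice as much, 17.1 kcal/mol against 0.7 kcal/mol in the median; agreement between the two settings is counted; the accuracy of the harmonic treatment is a separate matter. This pair: a change of 0.4 kcal/mol in the difference, within the 1.3 kcal/mol that covers eight pairs in ten; the trifluoromethyl member stays the lower member, in electronic energy and in free energy.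

How often such an estimate holds was counted on some computed cases of the class; for further cases it may hold less often.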